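`N#C[C:3]1=[CH:10][CH:9]=[CH:2][CH2:8][S:1](=O)(=O)[CH2:5]1>>N#C[C:3](/[CH:10]=[CH:9]\[CH:2]=[CH2:8])=[CH2:5].O=[S:1]=O`

`O=[S:1]1(=O)[CH2:8][CH:2]=[CH:9][CH:10]=[C:3](C(F)(F)F)[CH2:5]1>>O=[S:1]=O.FC(F)(F)[C:3](/[CH:10]=[CH:9]\[CH:2]=[CH2:8])=[CH2:5]`

One class holds both reactions shown: taken from left to right as drawn, either one is a cheletropic loss of sulfur dioxide from a 2,7-dihydrothiepine 1,1-dioxide to a hexa-1,3,5-triene whose middle double bond is cis along the chain.

The single change between the two structures: the cyano member carries a cyano group on C3, and the trifluoromethyl member carries a trifluoromethyl group there. In each reaction the left-hand side is one molecule built around a seven-membered ring, and the right-hand side is two molecules, an open-chain triene and sulfur dioxide. The same bonds change in both. C8-S1 and C5-S1 are gone on the right, which leaves S1 with its two oxygens and bonded to no carbon. No pair of atoms unbonded on the left is bonded on the right. C8-C2 rises to a double bond, and so do C9-C10 and C3-C5. C2-C9 drops to a single bond, and so does C10-C3. The chain on the right runs C5, C3, C10, C9, C2, C8, with a methylene end at C5 and another at C8. The changed group sits on C3 on both sides. C3 is itself an atom whose bonds change, as one end of C3-C5 and of C10-C3. It has no bond to S1, and it stands next to C5, one of the two carbons that lose their bond to sulfur. C8, the other such carbon, lies four bonds from C3 along the chain.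

Neither the kind of energy nor the medium changes: each number is an electronic reaction energy in the gas phase; the same structures, those optimised at B3LYP-D3(BJ)/def2-SVP, are used at both levels; which member has the lower, that is the more negative, reaction energy is said only for differences above 1.0 kcal/mol; right-hand side less left-hand side, taken between the separate, relaxed molecules of the two sides: that is either member's reaction energy.

Taken at B3LYP-D3(BJ)/def2-SVP, the reaction energy is 11.7 kcal/mol in the cyano member's case and 14.1 kcal/mol in the trifluoromethyl member's; the cyano member's reaction energy is the lower of the two, by 2.4 kcal/mol.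

The reaction energies at B3LYP-D3(BJ)/def2-TZVP are 15.4 kcal/mol (the cyano member) and 18.2 kcal/mol (the trifluoromethyl member); the cyano member's reaction energy is the lower of the two, by 2.8 kcal/mol.

The difference, the trifluoromethyl member's reaction energy less the cyano member's, is itself a reaction energy: that of a formal exchange, the trifluoromethyl member's reaction run forwards and the cyano member's run backwards.

As the level changes, the cyano member's reaction energy shifts by +3.7 kcal/mol, the trifluoromethyl member's by +4.1 kcal/mol: the difference goes from +2.4 kcal/mol to +2.8 kcal/mol, a change of 0.4 kcal/mol.

The count for this class covers 128 pairs built from 92 reactions: 0.4 kcal/mol is the median size of a difference's change, 3.4 kcal/mol that of a reaction energy's shift; in eight pairs out of ten the change is 0.8 kcal/mol or less; of 82 pairs with a lower member at B3LYP-D3(BJ)/def2-SVP, that member is still the lower at B3LYP-D3(BJ)/def2-TZVP in 71, the other one in none, and the call is too close in 11; that count includes this pair.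

If a further pair from the class is to be judged, the difference at B3LYP-D3(BJ)/def2-SVP serves as the estimate at B3LYP-D3(BJ)/def2-TZVP, to within 0.8 kcal/mol eight times out of ten; of the 82 ranked pairs the ranking survives in 71; single reaction energies are shifted at least twice as much, 3.4 kcal/mol against 0.4 kcal/mol in the median; the 0.8 kcal/mol reflects how the differences scatter, not how accurate either level is.

The rule, applied to this pair, misses by 0.4 kcal/mol, within the 0.8 kcal/mol allowed; the cyano member stays the lower member, at B3LYP-D3(BJ)/def2-SVP and at B3LYP-D3(BJ)/def2-TZVP.

How often such an estimate holds was counted on some computed cases of the class; for further cases it may hold less often.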